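What did the forecaster have in front of it? Two drawn molecules, the list of bonds that change, and the method to be used; it had no energy, no length and no bond order. The reaction is `CC(C)[CH2:3][OH:9].O=[C:5]=[NH:6]>>CC(C)[CH:3]=[O:9].O=[CH:5][NH2:6]`. To fix the names, partner A is `CC(C)[CH2:3][OH:9]`, which bears H3, C3, H9 and O9, and partner B is `[NH:6]=[C:5]=O`, which bears C5 and N6.

What can be read off the drawing? The carbinol carbon C3 carries H3, and the hydroxyl oxygen O9 carries H9. C3-H3 breaks and O9-H9 breaks, while C5-H3 forms and N6-H9 forms. The products are `CC(C)[CH:3]=[O:9]` and `[NH2:6][CH:5]=O`. At the transition state the reacting atoms close a ring of six atoms: C3, H3, C5, N6, H9 and O9.

How did the forecast arrive at a barrier? The forecaster reasoned that both hydrogens would move in a single cyclic event. It reasoned that the polarity should suit the transfer, since H3 would go as a hydride-like hydrogen to an electrophilic carbon and H9 as a proton-like hydrogen to a basic nitrogen. The forecaster thought the isopropyl group would change little either way. Even so, the forecaster expected the transfer to be costly in the gas phase, because two strong sigma bonds would have to be stretched at once.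

How did it place the saddle point? The forecaster judged that the two sides should be roughly balanced in energy. A symmetric-looking exchange of that kind should, it argued, put the transition state in the middle. The forecaster mistook C3-H3 for the stiffer bond to break, though the O-H bond is in fact stiffer, and expected C3-H3 to be stretched beyond its normal length without having fully broken. It expected N6-H9 to be fairly short already, since the nitrogen lone pair would pull H9 readily.

What does the optimised geometry show for the bond that leaves carbon? The path starts with a C3-H3 distance of 1.11 Å at the reactant end of the path, and the saddle point has a C3-H3 distance of 1.31 Å at the transition state. The forecast of 1.38 Å for C3-H3 was 0.07 Å too long, which counts as a hit.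

And the new bond to nitrogen? The same structure has an N6-H9 distance of 1.26 Å, on the way to an N6-H9 distance of 1.02 Å at the product end of the path. For this length, the blind forecast of 1.28 Å for N6-H9 at the transition state was 0.02 Å too long, which counts as a hit.

What of the other two bonds? The saddle point shows a C5-H3 distance of 1.39 Å and an O9-H9 distance of 1.20 Å. It carries a single imaginary frequency of 1495i cm-1.

How far have the bonds come? A word on definitions is due here: the charges are IAO charges and the bond orders are of Wiberg's kind, in the IAO basis. In these terms C3-H3 has covered 46% of the way to its product bond order at the transition state, and N6-H9 has covered 50% of the way to its product bond order. Across the ring, on average the four forming and breaking bonds stand at 48% of their change in bond order. On where the saddle point lies, the blind forecast that the transition state would be central holds: the saddle point is central.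

How high is the climb? The convention comes before any energy: the level is B3LYP-D3(BJ)/def2-SVP in the gas phase and the energies are given in electronic energy, unless something else is named; a barrier is counted from the separated molecules. Across the whole step the calculation gives a -3.2 kcal/mol reaction energy in electronic energy between the separate, relaxed molecules of the two sides at B3LYP-D3(BJ)/def2-SVP in the gas phase. Split between the two molecules, the 44.3 kcal/mol of electronic energy to distort partner A, the 27.9 kcal/mol of electronic energy to distort partner B and the electronic interaction energy of -46.5 kcal/mol between them add up to the barrier of 25.7 kcal/mol in electronic energy above the separated molecules at B3LYP-D3(BJ)/def2-SVP in the gas phase. Against that figure, the blind forecast of 33.0 kcal/mol for the barrier in electronic energy above the separated molecules at B3LYP-D3(BJ)/def2-SVP in the gas phase was 7.3 kcal/mol too high. This step's barrier is better taken from ωB97M-V/def2-TZVP, which on the same geometries gives 36.9 kcal/mol.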